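`CO[B:5](OC)[CH2:1]/[CH:9]=[CH:8]\C.FC(F)(F)[CH:6]=[O:2]`

Which bonds have to be made and which broken among C8-C6, B5-O2 and C1-B5? You can read the answer off the drawn step: `CO[B:5](OC)[CH2:1]/[CH:9]=[CH:8]\C.FC(F)(F)[CH:6]=[O:2]>>CO[B:5](OC)[O:2][C@@H:6](C(F)(F)F)[C@@H:8](C)[CH:9]=[CH2:1]`. As drawn, from left to right, this step is an allylboration of an aldehyde.

What do you have on the left? You have two molecules. One is a boronic ester: boron B5 carries two methoxy groups and is bonded to the methylene carbon C1. From C1 the chain runs to C9, and C9 is double-bonded to C8. C8 bears a methyl group, drawn cis to C1 across that double bond. The other molecule is trifluoroacetaldehyde, with its carbonyl carbon C6 double-bonded to O2 and bearing the trifluoromethyl group.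

And on the right? You have one molecule, a borate ester. Two bonds form. C8-C6 is the new carbon-carbon bond, and B5-O2 is the new boron-oxygen bond. One bond breaks: C1-B5 is lost. Now look at the bonds drawn with a different order on the two sides. C9-C1 rises to a double bond, C8-C9 drops to a single bond, and O2-C6 drops to a single bond. C1 is now the methylene end of a terminal alkene. What do C6 and C8 become? They are two neighbouring stereocentres, each drawn with a defined configuration.

The class is one in which two molecules become one; both reaction energies are taken between the separate, relaxed molecules of the two sides, the reactant side's energy being taken off the product side's; geometries, harmonic frequencies and energies are all computed at B3LYP-D3(BJ)/def2-SVP in the gas phase; 298.15 K, every species an ideal gas at 1 atm. In electronic energy the reaction energy is -54.8 kcal/mol, in free energy -38.1 kcal/mol: this step's correction comes to +16.7 kcal/mol. +13.4 kcal/mol is the entropy term by itself: two freely moving molecules have become one, which trades translation and rotation for vibration; beside the entropy term stands +3.3 kcal/mol of zero-point energy and thermal enthalpy. Class aside, over 22,021 computed steps in which two molecules become one, none larger than 28 non-hydrogen atoms, the median correction is +18.1 kcal/mol, four in five from +16.1 kcal/mol to +19.7 kcal/mol; for a similar step of a class not counted here: add 18.1 kcal/mol to its electronic reaction energy; margin 2.0 kcal/mol. That margin comes from the classes counted, most of them cycloadditions, and does not hold for every class: many steps that join two molecules add only about 15 kcal/mol. Set apart as this class, 98 counted steps show a median correction of +16.9 kcal/mol, with +15.9 kcal/mol to +18.5 kcal/mol for four in five; this step lies inside that range. Knowing the class sharpens the estimate: add 16.9 kcal/mol to the electronic reaction energy of a further step to reach the one in free energy, margin 1.6 kcal/mol, as far as that range reaches from the median; a margin here is on the correction alone, not on the reaction energy's own accuracy. Worked on this step, the rule by the count of molecules gives -36.7 kcal/mol; computed: -38.1 kcal/mol; 1.4 kcal/mol apart, inside the count's margin of 2.0 kcal/mol. The class's rule, worked likewise: -54.8 kcal/mol plus 16.9 kcal/mol gives -37.9 kcal/mol, 0.2 kcal/mol from the computed -38.1 kcal/mol, inside the class's margin of 1.6 kcal/mol; of the two the class's rule lands nearer.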